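Notes to self on this cycloaddition step, structures first. As drawn: `Br[C:4]([CH:1]=[CH2:3])=[CH2:7].COCC[CH:6]=[O:2]>>COCC[C@@H:6]1[CH2:3][CH:1]=[C:4](Br)[CH2:7][O:2]1`. The bromine sits on C4, an inner carbon of the diene `[CH2:3]=[CH:1][C:4](=[CH2:7])Br`. C7 is the methylene end joined to C4, and C3 is the other methylene end, joined to C1. In the aldehyde `COCC[CH:6]=[O:2]` the reacting atoms are C6 and O2, and C6 carries a two-carbon chain ending in a methoxy group. C3-C6 and C7-O2 form as new bonds, closing a ring of six atoms that holds O2. C1-C4 rises to a double bond, while C3-C1, C4-C7 and C6-O2 each drop to a single bond. The reacting atoms form a ring of six at the transition state, and the shape is exo. The step drawn here, read from left to right, is a hetero-Diels-Alder reaction of a diene with a heterodienophile.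

The forecaster reasoned that an ordinary alkyl aldehyde with no Lewis acid on its oxygen would be a poor partner. The bromine on C4 was expected to help only slightly. The chain on C6 should cost little. The forecaster concluded that the barrier would stand clearly above that of an activated carbon dienophile. For the overall energy the forecaster reasoned that two pi bonds would be traded for two sigma bonds and a ring. It reasoned that a carbonyl pi bond was stronger than an alkene pi bond, and that the oxygen case would be less exothermic than the all-carbon one. The step should still run clearly downhill.

Now the numbers. Unless something else is named, an energy here is an electronic energy at ωB97M-V/def2-TZVP on geometries from B3LYP-D3(BJ)/def2-SVP in the gas phase and a barrier is counted from the separated molecules. The calculation finds a barrier that comes to 25.9 kcal/mol in electronic energy above the separated molecules at ωB97M-V/def2-TZVP//B3LYP-D3(BJ)/def2-SVP in the gas phase. The blind forecast of 29.0 kcal/mol for the barrier in electronic energy above the separated molecules at ωB97M-V/def2-TZVP//B3LYP-D3(BJ)/def2-SVP in the gas phase proved 3.1 kcal/mol too high.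

Next, the kind of energy. Zero-point energy comes in first, and the step shows a barrier that comes to 28.6 kcal/mol in electronic energy with zero-point energy above the separated molecules at ωB97M-V/def2-TZVP//B3LYP-D3(BJ)/def2-SVP in the gas phase. The enthalpy of activation is the enthalpy difference between the transition state and the starting point: electronic energy plus zero-point energy plus the thermal and pressure-volume terms. For this step enthalpy brings a barrier that comes to 27.5 kcal/mol in enthalpy above the separated molecules at ωB97M-V/def2-TZVP//B3LYP-D3(BJ)/def2-SVP in the gas phase. Free energy with harmonic modes brings a barrier that comes to 42.6 kcal/mol in free energy (harmonic, 1 atm) above the separated molecules at ωB97M-V/def2-TZVP//B3LYP-D3(BJ)/def2-SVP in the gas phase. Treating the low modes after Grimme leaves a barrier that comes to 43.1 kcal/mol in free energy (low modes after Grimme, 1 atm) above the separated molecules at ωB97M-V/def2-TZVP//B3LYP-D3(BJ)/def2-SVP in the gas phase. Then the standard state: the harmonic treatment has a barrier that comes to 40.7 kcal/mol in free energy (harmonic, 1 M) above the separated molecules at ωB97M-V/def2-TZVP//B3LYP-D3(BJ)/def2-SVP in the gas phase. The Grimme treatment has a barrier that comes to 41.2 kcal/mol in free energy (low modes after Grimme, 1 M) above the separated molecules at ωB97M-V/def2-TZVP//B3LYP-D3(BJ)/def2-SVP in the gas phase.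

All of that counts from the separated molecules. The complex of the two partners is the other zero, and from it the step has a barrier that comes to 28.4 kcal/mol in electronic energy above the complex of the two partners at ωB97M-V/def2-TZVP//B3LYP-D3(BJ)/def2-SVP in the gas phase. Free energy from that zero shows a barrier that comes to 34.0 kcal/mol in free energy (harmonic, 1 M) above the complex of the two partners at ωB97M-V/def2-TZVP//B3LYP-D3(BJ)/def2-SVP in the gas phase. How far apart do the two zeros lie? Counted from the complex of the two partners the barrier in electronic energy at B3LYP-D3(BJ)/def2-SVP in the gas phase is 4.8 kcal/mol higher than counted from the separated molecules. The depth of the complex is no sharp number here: in a double-zeta basis close partners borrow each other's basis functions, and that lowers both the complex and the transition state by a few kcal/mol against the separated molecules.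

Last, where the step leads. The path has a reaction energy that comes to -20.0 kcal/mol in electronic energy between the minima at the two ends of the path at ωB97M-V/def2-TZVP//B3LYP-D3(BJ)/def2-SVP in the gas phase. The path also has a reaction energy that comes to -18.7 kcal/mol in electronic energy between the minima at the two ends of the path at B3LYP-D3(BJ)/def2-SVP in the gas phase. The step has a reaction energy that comes to -29.5 kcal/mol in electronic energy between the separate, relaxed molecules of the two sides at ωB97M-V/def2-TZVP//B3LYP-D3(BJ)/def2-SVP in the gas phase. The blind forecast of -23.0 kcal/mol for the reaction energy in electronic energy between the separate, relaxed molecules of the two sides at ωB97M-V/def2-TZVP//B3LYP-D3(BJ)/def2-SVP in the gas phase proved 6.5 kcal/mol too high.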